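First look, with only the structures in hand: `COC(=O)[C@@H]1[C@@H](C(C)=O)[C@@H:2]2[N:6]=[N:9][C@H:3]1[CH:4]=[N:8]2>>COC(=O)[C@@H]1[C@@H](C(C)=O)[CH:2]=[N:8][CH:4]=[CH:3]1.[N:9]#[N:6]`. The forecaster thought at once of the bridge, N6 doubly bonded to N9 and each tied to a bridgehead carbon.

The step drawn here, read from left to right, is a retro-Diels-Alder loss of dinitrogen from the bicyclic adduct of an azine and an alkene.

I read the drawing with care, atom by atom. C2 carries N6 and N8, and it joins the ring carbon with the acetyl group. C3 carries N9 and C4, and it joins the ring carbon with the ester group. Two bonds break: C3-N9 and N6-C2. N9-N6 is double on the left and triple on the right, where it leaves as dinitrogen. C3-C4 rises to a double bond. C2-N8 rises to a double bond. N8-C4 drops to a single bond. The product keeps a six-membered ring with one nitrogen in it. That is all the drawing tells me, and I move on.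

Now the reasoning from the structures. The forecaster reasoned that the driving force would be very large, since the nitrogen pair would end in a triple bond and the ring would gain a carbon-carbon double bond conjugated with the ring imine. With that much to gain, the transition state should come early. The forecaster expected the two breaking bonds to differ. It argued that a partial positive charge at C2 would be poorly tolerated. It thought that allylic character along C3-C4-N8 would be better accommodated at C3. The forecaster expected C3-N9 to be the longer of the two bonds at the saddle. The forecaster judged that developing conjugation in the ring would lower the saddle. It assumed that the ester and acetyl groups would have only a small effect, since neither would stand directly on a reacting center. The forecaster concluded with a figure for the barrier, a length for each breaking bond and an early position.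

I set that aside and go to the calculation, one thing at a time. The level is ωB97M-V/def2-TZVP//B3LYP-D3(BJ)/def2-SVP in the gas phase and the energies are given in electronic energy with zero-point energy, unless something else is named; a barrier is counted from the minimum at the reactant end of the path.

I fix the two ends of the path. The calculation has a reaction energy of -38.3 kcal/mol in electronic energy with zero-point energy between the minima at the two ends of the path at ωB97M-V/def2-TZVP//B3LYP-D3(BJ)/def2-SVP in the gas phase.

Then the saddle point itself. The optimised structure has a single imaginary frequency of 505i cm-1. The path runs in one stage.

Now its height, the number I want most. On the geometries optimised at B3LYP-D3(BJ)/def2-SVP, the saddle point's and those of the minima on both sides, the barrier in electronic energy with zero-point energy above the minimum at the reactant end of the path in the gas phase comes to 5.5 kcal/mol at B3LYP-D3(BJ)/def2-SVP, 5.0 kcal/mol at B3LYP/6-31G(d), 8.5 kcal/mol at M06-2X/6-31G(d), 9.3 kcal/mol at ωB97X-D/6-311+G(d,p) and 9.0 kcal/mol at ωB97M-V/def2-TZVP. The blind forecast of 23.0 kcal/mol for the barrier in electronic energy with zero-point energy above the minimum at the reactant end of the path at ωB97M-V/def2-TZVP//B3LYP-D3(BJ)/def2-SVP in the gas phase lies 14.0 kcal/mol over the calculated value.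

I check the continuum media next, two of them. Going from the gas phase to the SMD (solvation model based on density) continuum model of acetonitrile at B3LYP-D3(BJ)/def2-SVP, in electronic energy, raises the barrier, counted from the reactant at its lowest located minimum, by 2.2 kcal/mol. Going from the gas phase to the SMD (solvation model based on density) continuum model of toluene at B3LYP-D3(BJ)/def2-SVP, in electronic energy, raises the barrier, counted from the reactant at its lowest located minimum, by 1.1 kcal/mol.

Back to the geometry, one breaking bond at a time. The optimised structures have C3-N9 at 1.51 Å at the reactant end of the path and C3-N9 at 1.87 Å at the transition state. The forecast of 2.20 Å for C3-N9 is 0.33 Å longer than the calculated value.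

I do the same for the other bond. Here the structures have N6-C2 at 1.51 Å at the reactant end of the path and N6-C2 at 1.78 Å at the transition state. The forecast of 2.05 Å for N6-C2 is 0.27 Å longer than the calculated value.

I put the pair side by side. C3-N9 at the transition state, 1.87 Å, is longer than N6-C2, 1.78 Å.

How far have the bonds come at the saddle point? By bond order is meant the Wiberg bond order in the IAO basis, by charge the IAO charge, at B3LYP-D3(BJ)/def2-SVP. The two breaking bonds stand at a bond order of 0.56 for C3-N9 at the transition state and a bond order of 0.60 for N6-C2. Around the ring I read a bond order of 1.25 for C3-C4, a bond order of 1.26 for C2-N8 and a bond order of 1.58 for N8-C4. Between the two nitrogens there is a bond order of 2.33 for N9-N6.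

I turn those orders into progress. C3-N9 has covered 40% of the way to its product bond order, and N6-C2 has covered 36% of the way to its product bond order. On average the two breaking bonds stand at 38% of their change in bond order. The calculation also has a synchronicity of 0.94 at the transition state. C3-N9 and N6-C2 are about equally far along at the transition state.

One more look, at the motion across the saddle. Of the stretching of the two breaking bonds in the imaginary mode, C3-N9 makes up 57%.

That leaves the position on the path. The blind forecast that the transition state would be early holds: the saddle point is early.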